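Which groups sit on the reacting atoms of `CC[N+:4](=[CH2:6])[O-:3].C[C:8]#[C:2]CC#N>>CC[N:4]1[CH2:6][C:2](CC#N)=[C:8](C)[O:3]1`? On the left, N4 carries an ethyl group and is joined by a double bond to C6, a methylene end, and by a single bond to O3. N4 bears a positive formal charge and O3 a negative one. In the second molecule, C8 and C2 are the two ends of a carbon-carbon triple bond. C8 carries a methyl group, and C2 carries a cyanomethyl group, a methylene linked to a cyano group.

The step drawn here, read from left to right, is a 1,3-dipolar cycloaddition of a nitrone to an alkyne.

What stands on the right? The product `CC[N:4]1[CH2:6][C:2](CC#N)=[C:8](C)[O:3]1` is a single neutral molecule with a five-membered ring of N4, C6, C2, C8 and O3.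

Which bonds are new? Two bonds form: C6-C2 joins the methylene end of the nitrone to the alkyne carbon with the cyanomethyl group, and O3-C8 joins the oxygen to the alkyne carbon with the methyl group.

Which bonds are gone? As drawn, no pair of atoms loses its link. C6-N4 drops to a single bond, and C2-C8 drops to a double bond, the only double bond of the ring. The formal charges on N4 and O3 are gone as well.

Electronic energies in the gas phase are used throughout; both levels are run on one set of geometries, from B3LYP-D3(BJ)/def2-SVP; each reaction energy is taken between the separate, relaxed molecules of the two sides.

For this step the calculation gives a reaction energy of -50.1 kcal/mol at M06-2X/def2-TZVP and of -53.3 kcal/mol at ωB97M-V/def2-TZVP; the shift is -3.2 kcal/mol.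

In this class, with 416 steps counted, the same change of level shifts the reaction energy by -2.8 kcal/mol in the median, by -3.7 kcal/mol to -1.9 kcal/mol in eight of ten; among those counted, this step lies inside that span.

For a further step in this class, the class's rule gives its reaction energy at ωB97M-V/def2-TZVP as the one at M06-2X/def2-TZVP less 2.8 kcal/mol, with a margin of 0.9 kcal/mol, that span's farthest reach from its median; the margin tells how well the one level can stand in for the other in this class, not how accurate either is.

This step by the rule: -50.1 kcal/mol less 2.8 kcal/mol comes to -52.9 kcal/mol; the calculation at ωB97M-V/def2-TZVP has -53.3 kcal/mol, a gap of 0.4 kcal/mol, inside the margin.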